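As drawn, `CC[N:8]=[N+:6]=[N-:9]` carries an ethyl group on N8, at one end of a chain of three nitrogens. N6 stands in the middle of that chain and bears the formal positive charge, and N9 at the far end bears no substituent. The second partner, `C[C:2]#[C:4]c1ccccn1`, has its triple bond between C2 and C4. C2 carries a methyl group. C4 carries a pyridine ring, attached through the ring carbon next to the ring nitrogen. Neither alkyne carbon bears a hydrogen, and each end of the triple bond therefore differs from the other only in this one substituent.

Each path makes two new bonds, each from an end nitrogen of the chain to a carbon of the triple bond, and N6 gains no new partner. The two paths differ in the pairing of these ends. Path 1 is drawn as `CC[N:8]=[N+:6]=[N-:9].C[C:2]#[C:4]c1ccccn1>>CC[n:8]1[n:6][n:9][c:4](-c2ccccn2)[c:2]1C`. Here N8-C2 forms and N9-C4 forms, and the methyl-bearing carbon ends up beside the ethyl-bearing nitrogen. Path 2 is drawn as `CC[N:8]=[N+:6]=[N-:9].C[C:2]#[C:4]c1ccccn1>>CC[n:8]1[n:6][n:9][c:2](C)[c:4]1-c1ccccn1`. Here N8-C4 forms and N9-C2 forms, and the pyridine-bearing carbon ends up beside the ethyl-bearing nitrogen. Each product is a triazole, a five-membered ring of three nitrogens and two carbons.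

From these structures the forecaster reasoned that the pyridine ring should polarise the triple bond, with the empty orbital of the alkyne weighted toward C2. It reasoned that the filled orbital of the azide should control the pairing and would be weighted toward N8. Pairing the large lobes would place N8 on C2 and N9 on C4, the arrangement of path 1. The forecaster expected that path 2 would bring the ethyl group on N8 up to the pyridine-bearing C4, and that the ring would have to twist out of conjugation at a cost in energy. The forecaster expected that path 1 would have the lower barrier, and that the pairing of lobes and the ring twist would each contribute to the gap.

What follows is electronic energy at ωB97M-V/def2-TZVP on geometries from B3LYP-D3(BJ)/def2-SVP in the gas phase wherever nothing else is named, with each barrier counted from the separated molecules. The blind forecast that path 1 would have the lower barrier does not hold: the barrier in electronic energy above the separated molecules at ωB97M-V/def2-TZVP//B3LYP-D3(BJ)/def2-SVP in the gas phase on path 1, 20.5 kcal/mol, is higher than that on path 2, 18.4 kcal/mol. On the size of the gap, the blind forecast of 2.0 kcal/mol for the gap by which path 1 would lie below the other, both barriers taken in electronic energy above the separated molecules at ωB97M-V/def2-TZVP//B3LYP-D3(BJ)/def2-SVP in the gas phase, came out 4.1 kcal/mol too large. In the calculation, the barrier in electronic energy above the separated molecules at ωB97M-V/def2-TZVP//B3LYP-D3(BJ)/def2-SVP in the gas phase of path 2 lies 2.1 kcal/mol below that of path 1. Path 2 is favoured over path 1, of the paths computed.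

What do the two saddle points look like? The charges are IAO charges and the bond orders are of Wiberg's kind, in the IAO basis, at B3LYP-D3(BJ)/def2-SVP. The optimised structure on the first path has N8-C2 at 2.23 Å and N9-C4 at 2.24 Å at the transition state of path 1. N9-C4 and N8-C2 are about equally far along at the transition state of path 1. Turning to path 2, N9-C2 at the transition state of path 2, 2.16 Å, is shorter than N8-C4, 2.22 Å. In terms of progress, at the transition state of path 2, N9-C2 and N8-C4 are about equally far along. The transition state is early in both paths.

Now the charges on the atoms that meet. The charge on N9 at the transition state of path 1, -0.17 e, and that at the transition state of path 2, -0.19 e, are about the same. At the substituted end of the chain, the calculation places -0.21 e on N8 at the transition state of path 1 beside -0.19 e on N8 at the transition state of path 2. On the alkyne side, the structure of path 1 has 0.01 e on C2 at the transition state of path 1 and -0.09 e on C4. The structure of path 2 has -0.02 e on C2 at the transition state of path 2 and -0.06 e on C4.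

Beyond the saddle points each path ends in its own triazole, and the reaction energy in electronic energy between the separate, relaxed molecules of the two sides at ωB97M-V/def2-TZVP//B3LYP-D3(BJ)/def2-SVP in the gas phase on path 1, -79.3 kcal/mol, is lower than that on path 2, -76.8 kcal/mol. A second pair of barriers comes from the geometry calculations themselves: the barrier in electronic energy above the separated molecules at B3LYP-D3(BJ)/def2-SVP in the gas phase on path 2, 12.1 kcal/mol, is lower than that on path 1, 14.9 kcal/mol.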